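Which bonds have to be made and broken in `C[CH:1]=[O:9].C[C:7](C)=[CH:5]N>>C[CH:1]1[O:9][C:7](C)(C)[CH:5]1N`, and what does the barrier of that step come to in two kinds of calculation?

A carbon-carbon bond forms, a carbon-oxygen bond forms, a carbon-carbon double bond becomes a single bond and a carbon-oxygen double bond becomes a single bond: this step and the other members of its class, steps that start from two molecules, taken from a public data set and computed anew, share this pattern of bonds. The sorting looks at the changing bonds and at which of them share an atom, at nothing beyond in the molecules; the members hold up to 10 non-hydrogen atoms.

Take the bonds by their labels. C5-C1 and C7-O9 are the two new bonds, and neither molecule loses a bond outright: C7-C5 drops to a single bond and C1-O9 drops to a single bond. Now look at what each partner brings. One partner, `C[CH:1]=[O:9]`, is acetaldehyde: its carbonyl carbon C1 carries a methyl group and a hydrogen, and its carbonyl oxygen O9 has no other substituent. The other partner, `C[C:7](C)=[CH:5]N`, is an alkene with an amino group on one end of the double bond: C5 bears that amino group and a hydrogen, while C7 at the other end bears two methyl groups. The product, `C[CH:1]1[O:9][C:7](C)(C)[CH:5]1N`, is an oxetane, a saturated four-membered ring of C1, C5, C7 and O9. O9 now links C1 and C7, C5 is bonded to both C1 and C7, and the amino group on C5 now stands on the ring.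

The geometries come from B3LYP-D3(BJ)/def2-SVP; the barriers, electronic energies in the gas phase, count from the separated molecules. This step's barrier is 48.1 kcal/mol at B3LYP-D3(BJ)/def2-SVP and 48.7 kcal/mol at ωB97M-V/def2-TZVP: it moves by +0.6 kcal/mol. In its class, 193 steps computed alike, the same change comes to +1.0 kcal/mol in the median and to between -0.5 kcal/mol and +3.1 kcal/mol in eight of ten: this step lies inside that span. The class's median move, +1.0 kcal/mol, is smaller than the allowance, so it is the allowance that counts; for a next step computed alike expect the barrier at ωB97M-V/def2-TZVP within 2.1 kcal/mol of its barrier at B3LYP-D3(BJ)/def2-SVP plus the class's median: it held in eight of ten or more of these steps. If nothing is added, this step's barrier at B3LYP-D3(BJ)/def2-SVP is 0.6 kcal/mol off the one at ωB97M-V/def2-TZVP; with the median added the sum reads 49.1 kcal/mol and misses by 0.4 kcal/mol: within the allowance. This step is one of the 193 steps counted.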